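Bonds to make and break, read off `C[C:1](=[O:6])[C:9](c1cccnc1)=[C:2]=[O:4].[CH:8]#[CH:3]>>C[c:1]1[o:6][cH:8][cH:3][c:2](=[O:4])[c:9]1-c1cccnc1`: O6-C8 and C2-C3 form. As drawn, from left to right, this step is a [4+2] cycloaddition of an alpha-oxoketene with an alkyne to a 4H-pyran-4-one.

Nothing breaks outright in the drawing. In the ketene partner, C9 is double-bonded to C2, C2 is double-bonded to O4, and C9 is single-bonded to C1, which carries the carbonyl oxygen O6. The other partner is plain acetylene, with one hydrogen on each of C8 and C3 and a triple bond between those two carbons. The two new bonds close a six-membered ring in the product, running O6, C8, C3, C2, C9, C1. C1-C9 rises to a double bond, O6-C1 drops to a single bond, C9-C2 drops to a single bond, and C8-C3 drops to a double bond. C1 carries a methyl group. C9 carries a pyridine ring, joined through a carbon that has one ring carbon between it and the ring nitrogen. In the product, O4 stands on C2 as a ketone oxygen.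

One level serves throughout, B3LYP-D3(BJ)/def2-SVP, and the energies are electronic; barriers are heights above the separated molecules; a solvent model enters by single points alone, on the geometries optimised in the gas phase. In the gas phase this step's barrier is 17.2 kcal/mol; in a conductor-like polarizable continuum model of toluene it is 18.5 kcal/mol; the shift with the change of medium is +1.3 kcal/mol. Taking the 277 counted steps of the class together, the median of the shifts is +1.4 kcal/mol, and +0.8 kcal/mol to +1.8 kcal/mol is the span of eight in ten; this step is one of the counted; it lies within that span. Should a further step of the class come up, the barrier in the gas phase plus 1.4 kcal/mol serves as the estimate of the one in the conductor-like model of toluene; that estimate has a margin of 0.6 kcal/mol (so far does the span reach from its median); that margin is on the change of medium alone. Carried out on this step, the rule gives 17.2 kcal/mol plus 1.4 kcal/mol, that is 18.6 kcal/mol; the barrier computed in the conductor-like model of toluene is 18.5 kcal/mol, and that leaves 0.1 kcal/mol, inside the margin; without the 1.4 kcal/mol of the rule the gap is 1.3 kcal/mol.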